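`COC(OC)[C@@:4]1(C)[CH2:9][N:5](C)[C:7]1=O`

The bonds that have to break are C4-C7 and C9-N5, in the reaction `COC(OC)[C@@:4]1(C)[CH2:9][N:5](C)[C:7]1=O>>COC(OC)[C:4](C)=[CH2:9].C[N:5]=[C:7]=O`. As drawn, from left to right, this step is a [2+2] cycloreversion of a beta-lactam to an alkene and an isocyanate. The reactant holds a four-membered ring. In that ring C7 is the carbonyl carbon, N5 carries a methyl group, C9 is a methylene, and C4 carries both a methyl group and a dimethoxymethyl group. No bond has to be made between atoms that are unlinked in the reactant. What is made instead is a second bond between neighbours: C4-C9 rises to a double bond in the alkene, and N5-C7 rises to a double bond in the isocyanate.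

How high is the saddle point between these structures? Which figure belongs to which kind of energy, and from which minimum is each one counted? The discussion needs a fixed reference before any figure can be quoted. The setting, unless another is named: electronic energy, ωB97M-V/def2-TZVP//B3LYP-D3(BJ)/def2-SVP, the gas phase, with a barrier measured from the reactant at its lowest located minimum.

In those terms the step has a barrier of 59.3 kcal/mol above the reactant at its lowest located minimum, in electronic energy at ωB97M-V/def2-TZVP//B3LYP-D3(BJ)/def2-SVP in the gas phase. This bare electronic figure stands at the foot of a ladder of energies. The next rung gives the step a barrier of 56.1 kcal/mol above the reactant at its lowest located minimum, in electronic energy with zero-point energy at ωB97M-V/def2-TZVP//B3LYP-D3(BJ)/def2-SVP in the gas phase. The enthalpy of activation is the difference in enthalpy between the saddle point and the reactant, the heat taken up at constant pressure in reaching the saddle point. For this step the calculation arrives at a barrier of 56.5 kcal/mol above the reactant at its lowest located minimum, in enthalpy at ωB97M-V/def2-TZVP//B3LYP-D3(BJ)/def2-SVP in the gas phase. Free energy is the next rung, where the harmonic treatment yields a barrier of 54.7 kcal/mol above the reactant at its lowest located minimum, in free energy (harmonic, 1 atm) at ωB97M-V/def2-TZVP//B3LYP-D3(BJ)/def2-SVP in the gas phase. Written as a shift, the barrier, counted from the reactant at its lowest located minimum, falls by 4.6 kcal/mol when free energy (harmonic, 1 atm) takes the place of electronic energy at B3LYP-D3(BJ)/def2-SVP in the gas phase. The low modes can be handled in another way, and then the step has a barrier of 55.4 kcal/mol above the reactant at its lowest located minimum, in free energy (low modes after Grimme, 1 atm) at ωB97M-V/def2-TZVP//B3LYP-D3(BJ)/def2-SVP in the gas phase.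

What of the standard state? With the other standard state, the harmonic treatment stands at a barrier of 54.7 kcal/mol above the reactant at its lowest located minimum, in free energy (harmonic, 1 M) at ωB97M-V/def2-TZVP//B3LYP-D3(BJ)/def2-SVP in the gas phase. The counterpart for the low-mode treatment is a barrier of 55.4 kcal/mol above the reactant at its lowest located minimum, in free energy (low modes after Grimme, 1 M) at ωB97M-V/def2-TZVP//B3LYP-D3(BJ)/def2-SVP in the gas phase.

So far every figure has been counted from one zero, and the question of the starting point remains open. The path has a minimum at its own reactant end, which is a second place to begin. Counted from it, the step has a barrier of 59.1 kcal/mol above the minimum at the reactant end of the path, in electronic energy at ωB97M-V/def2-TZVP//B3LYP-D3(BJ)/def2-SVP in the gas phase.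

Where does the step lead? Beyond the saddle point lie the two products, `C=C(C)C(OC)OC` and `CN=C=O`. The step has a reaction energy of 12.9 kcal/mol between the minima at the two ends of the path, in electronic energy at ωB97M-V/def2-TZVP//B3LYP-D3(BJ)/def2-SVP in the gas phase. It has a reaction energy of 10.9 kcal/mol between the minima at the two ends of the path, in electronic energy at B3LYP-D3(BJ)/def2-SVP in the gas phase.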